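`C[Si:4]Cl.C[SiH3:9]`

How high is the barrier of this step, and which of its many numbers is the barrier?

Let us begin with the structures and leave the numbers for later. Si4 carries a methyl group and a chlorine, and it has just two bonds. Si9 carries a methyl group and three hydrogens, and one of those hydrogens is H9. As drawn, the step reads `C[Si:4]Cl.C[SiH3:9]>>C[Si@@H:4](Cl)[SiH2:9]C`. Si4-Si9 and Si4-H9 form, and Si9-H9 breaks. As drawn, from left to right, this step is an insertion of a silylene into the Si-H bond of a hydrosilane. The silylene in this step bears a hetero atom on its silicon.

What would one foresee from these drawings alone? The forecaster reasoned that the chlorine would donate lone-pair density into the empty p orbital on Si4. That donation should make the silylene less electrophilic and should introduce a barrier above the separated molecules. The forecaster judged that the methyl group on Si9 would make the Si9-H9 bond a somewhat better donor. For the overall energy, the forecaster expected a strong release, with two new bonds formed at the cost of one and a divalent silicon made tetravalent. It reasoned that the chlorine would reduce that release relative to the parent case.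

Now for the numbers, and we need a convention before the first one: what follows is electronic energy at ωB97M-V/def2-TZVP on geometries from B3LYP-D3(BJ)/def2-SVP in the gas phase wherever nothing else is named, with each barrier counted from the separated molecules. On that footing, the saddle point stands at a 4.9 kcal/mol barrier in electronic energy above the separated molecules at ωB97M-V/def2-TZVP//B3LYP-D3(BJ)/def2-SVP in the gas phase. The blind forecast of 4.0 kcal/mol for the barrier in electronic energy above the separated molecules at ωB97M-V/def2-TZVP//B3LYP-D3(BJ)/def2-SVP in the gas phase lies 0.9 kcal/mol under the calculated value and counts as a hit.

Next, let us walk through the kinds of energy. Zero-point energy is the vibrational energy that a molecule keeps even at absolute zero. Including that term, the calculation has a 6.0 kcal/mol barrier in electronic energy with zero-point energy above the separated molecules at ωB97M-V/def2-TZVP//B3LYP-D3(BJ)/def2-SVP in the gas phase. Enthalpy comes next, with a 5.3 kcal/mol barrier in enthalpy above the separated molecules at ωB97M-V/def2-TZVP//B3LYP-D3(BJ)/def2-SVP in the gas phase. The step to free energy brings a 16.9 kcal/mol barrier in free energy (harmonic, 1 atm) above the separated molecules at ωB97M-V/def2-TZVP//B3LYP-D3(BJ)/def2-SVP in the gas phase. A separate treatment of the low modes yields a 17.3 kcal/mol barrier in free energy (low modes after Grimme, 1 atm) above the separated molecules at ωB97M-V/def2-TZVP//B3LYP-D3(BJ)/def2-SVP in the gas phase. A change of standard state on the harmonic treatment yields a 15.0 kcal/mol barrier in free energy (harmonic, 1 M) above the separated molecules at ωB97M-V/def2-TZVP//B3LYP-D3(BJ)/def2-SVP in the gas phase. With both changes in place, the saddle point stands at a 15.4 kcal/mol barrier in free energy (low modes after Grimme, 1 M) above the separated molecules at ωB97M-V/def2-TZVP//B3LYP-D3(BJ)/def2-SVP in the gas phase.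

All of these counts began at the separated molecules. The other starting point is the complex that the two partners form. Counted from there, the calculation has a 9.2 kcal/mol barrier in electronic energy above the complex of the two partners at ωB97M-V/def2-TZVP//B3LYP-D3(BJ)/def2-SVP in the gas phase. The same zero in free energy carries a 10.0 kcal/mol barrier in free energy (low modes after Grimme, 1 M) above the complex of the two partners at ωB97M-V/def2-TZVP//B3LYP-D3(BJ)/def2-SVP in the gas phase.

So which number you quote depends on the kind of energy and the zero, and you should name both. Finally, where does the step lead? It leads to `C[SiH2][Si@@H](C)Cl`. The path has a reaction energy of -37.8 kcal/mol in electronic energy between the minima at the two ends of the path at ωB97M-V/def2-TZVP//B3LYP-D3(BJ)/def2-SVP in the gas phase. The geometry method has a reaction energy of -37.0 kcal/mol in electronic energy between the minima at the two ends of the path at B3LYP-D3(BJ)/def2-SVP in the gas phase. The two sides have a reaction energy of -42.5 kcal/mol in electronic energy between the separate, relaxed molecules of the two sides at ωB97M-V/def2-TZVP//B3LYP-D3(BJ)/def2-SVP in the gas phase. The blind forecast of -42.0 kcal/mol for the reaction energy in electronic energy between the separate, relaxed molecules of the two sides at ωB97M-V/def2-TZVP//B3LYP-D3(BJ)/def2-SVP in the gas phase lies 0.5 kcal/mol over the calculated value and counts as a hit.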